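`c1coc(/[CH:8]=[CH:9]/[CH:3]=[CH2:7])c1.O=C[C:6](F)=[CH2:5]`

The ring of reacting atoms at the saddle point has six members, C7, C3, C9, C8, C5 and C6, and they come from the two molecules of this step: `c1coc(/[CH:8]=[CH:9]/[CH:3]=[CH2:7])c1.O=C[C:6](F)=[CH2:5]>>O=C[C@@:6]1(F)[CH2:7][CH:3]=[CH:9][C@H:8](c2ccco2)[CH2:5]1`. The step drawn here, read from left to right, is a Diels-Alder reaction.

Read from the structures, C7 is the methylene end of the four-carbon chain and C8 is its other end, the carbon that bears the furan ring. C6 carries fluorine and the formyl group, and C5 is the methylene end of that double bond. Two bonds form, C7-C6 and C8-C5. C3-C9 rises to a double bond, while C7-C3, C9-C8 and C6-C5 each drop to a single bond. The product carries a six-membered ring, with fluorine and the formyl group on C6 and the furan ring on C8.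

The saddle point of this path is exo, with the formyl group as the reference, and s-cis at the carbonyl group on C6. It and the minima on both sides were optimised at B3LYP-D3(BJ)/def2-SVP, and every other level in this discussion is a single point on those geometries. Two questions stay open. How high is the barrier at each level? What reaction energy does each level give?

Unless something else is named, barriers are counted from the separated molecules and given in electronic energy, in the gas phase, at B3LYP-D3(BJ)/def2-SVP. On that convention the calculation gives a 13.4 kcal/mol barrier at B3LYP-D3(BJ)/def2-SVP in the gas phase, in electronic energy, above the separated molecules. The first of the other levels yields a 15.2 kcal/mol barrier at M06-2X/6-31G(d)//B3LYP-D3(BJ)/def2-SVP in the gas phase, in electronic energy, above the separated molecules. The second of them gives an 11.4 kcal/mol barrier at PBE0-D3(BJ)/def2-SVP//B3LYP-D3(BJ)/def2-SVP in the gas phase, in electronic energy, above the separated molecules. The third returns a 20.1 kcal/mol barrier at ωB97X-D/def2-TZVP//B3LYP-D3(BJ)/def2-SVP in the gas phase, in electronic energy, above the separated molecules.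

For the overall change from the two molecules to the ring, the calculation has a -38.5 kcal/mol reaction energy at B3LYP-D3(BJ)/def2-SVP in the gas phase, in electronic energy, between the separate, relaxed molecules of the two sides. The first of the other levels has a -45.8 kcal/mol reaction energy at M06-2X/6-31G(d)//B3LYP-D3(BJ)/def2-SVP in the gas phase, in electronic energy, between the separate, relaxed molecules of the two sides. The second has a -48.2 kcal/mol reaction energy at PBE0-D3(BJ)/def2-SVP//B3LYP-D3(BJ)/def2-SVP in the gas phase, in electronic energy, between the separate, relaxed molecules of the two sides. The third has a -40.8 kcal/mol reaction energy at ωB97X-D/def2-TZVP//B3LYP-D3(BJ)/def2-SVP in the gas phase, in electronic energy, between the separate, relaxed molecules of the two sides.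

What remains is the shift of the barrier against the level of the geometry, taken in the same order. In the first case, going from B3LYP-D3(BJ)/def2-SVP to M06-2X/6-31G(d)//B3LYP-D3(BJ)/def2-SVP, in electronic energy in the gas phase, raises the barrier, counted from the separated molecules, by 1.8 kcal/mol. In the second case, going from B3LYP-D3(BJ)/def2-SVP to PBE0-D3(BJ)/def2-SVP//B3LYP-D3(BJ)/def2-SVP, in electronic energy in the gas phase, lowers the barrier, counted from the separated molecules, by 2.0 kcal/mol. In the third case, going from B3LYP-D3(BJ)/def2-SVP to ωB97X-D/def2-TZVP//B3LYP-D3(BJ)/def2-SVP, in electronic energy in the gas phase, raises the barrier, counted from the separated molecules, by 6.7 kcal/mol.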